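Question: how does the ring contraction `O=[C:6]1NC(O)[CH:5]=[C:1]1[OH:4]>>[H]/[O+:4]=[C-:1]\[CH:5]1C(O)N[C:6]1=O` run along its path, where does its transition state lie, and how high is its barrier?

Start with the reactant as drawn, `O=[C:6]1NC(O)[CH:5]=[C:1]1[OH:4]`. It is a five-membered ring. C6 is a carbonyl carbon bonded to the ring nitrogen and to C1. C1 carries the hydroxyl oxygen O4 and is drawn with a double bond to C5. C5 bears one hydrogen and is joined to the ring carbon that carries the other hydroxyl group, which in turn is bonded to the nitrogen. In the product `[H]/[O+:4]=[C-:1]\[CH:5]1C(O)N[C:6]1=O` the ring has four members, and C1 with O4 hangs outside it on C5. Two bonds do the work as drawn. C6-C5 forms. C6-C1 breaks. C6 thus moves from one carbon to its neighbour, and the reacting atoms C6, C1 and C5 make up a ring of three atoms at the transition state.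

What would one expect from the structures alone? The forecaster pictured a carbonyl carbon sliding along the edge between the two carbons. The forecaster reasoned that the reactant is a relaxed conjugated ring, while the product was thought to be poor in every respect. It reasoned that a four-membered ring and a divalent carbon supported only by the lone pair of its hydroxyl oxygen would place the product at a great height. The barrier was therefore expected to lie above that height. The forecaster inferred that a path climbing almost all the way to such a product should have a late transition state. It thought that the migrating carbon would bridge both carbons at once, so that the old bond should lengthen while the new one shortens in a single smooth motion. The two bond changes were expected to go together, and the path was expected to run in one stage with no shoulder on either side.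

Now to the calculation, and two conventions come ahead of its numbers. On the energies: unless something else is named, an energy here is an electronic energy at B3LYP-D3(BJ)/def2-SVP in the gas phase, and a barrier is counted from the minimum at the reactant end of the path. On the bonds: by bond order is meant the Wiberg bond order in the IAO basis, by charge the IAO charge.

Follow C6 along the path and look at its two contacts, the one to C1 and the one to C5. Near the top of the profile, at 50% of the stretch of the path in which the bonds change the electronic energy at B3LYP-D3(BJ)/def2-SVP in the gas phase is 78.0 kcal/mol above the minimum at the reactant end of the path, with C6-C5 at 1.89 Å (bond order 0.46), C6-C1 at 2.01 Å (0.34). Where is the saddle point itself? In the calculation the transition state lies at 51% of the stretch of the path in which the bonds change. On its position, the blind forecast that the transition state would be late does not hold: judged by how far the bond changes have come, the transition state is central.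

The climb is a barrier in electronic energy above the minimum at the reactant end of the path at B3LYP-D3(BJ)/def2-SVP in the gas phase that comes to 78.0 kcal/mol. A single-point energy on the same geometries yields a barrier in electronic energy above the minimum at the reactant end of the path at ωB97M-V/def2-TZVP//B3LYP-D3(BJ)/def2-SVP in the gas phase that comes to 76.6 kcal/mol. As to the height, the blind forecast of 65.0 kcal/mol for the barrier in electronic energy above the minimum at the reactant end of the path at B3LYP-D3(BJ)/def2-SVP in the gas phase was 13.0 kcal/mol too low.

Beyond the saddle point the same two contacts of C6 are the thing to watch. On the product side, at 74% of the stretch of the path in which the bonds change the electronic energy at B3LYP-D3(BJ)/def2-SVP in the gas phase is 70.8 kcal/mol above the minimum at the reactant end of the path, with C6-C5 at 1.68 Å (bond order 0.72), C6-C1 at 2.21 Å (0.10).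

Do the two bonds change together or one after the other? For the new bond, C6-C5 is half changed at 51% of the stretch of the path in which the bonds change, and for the old one, C6-C1 is half changed at 40% of that stretch. The blind forecast that the two bonds would change together along the path has the numbers leaning against it: they put the breaking of C6-C1 ahead of the forming of C6-C5, though not by enough on every measure for a firm call.

There remains the form of the profile: the forecast that the path would run in one stage holds: the path has a single stage.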